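In `c1ccc([C:8]#[N+:7][CH2-:2])cc1.C[C:5]#[C:1]c1ccoc1>>C[C:5]1=[C:1](c2ccoc2)[C:8](c2ccccc2)=[N:7][CH2:2]1` the bonds that have to be made are C8-C1 and C2-C5. The step drawn here, read from left to right, is a 1,3-dipolar cycloaddition of a nitrile ylide to an alkyne. The first reactant is the ylide `c1ccc([C:8]#[N+:7][CH2-:2])cc1`. A phenyl group sits on C8, which is triple-bonded to N7; N7 bears the formal positive charge, and the formal negative charge stands on C2, a methylene end. The second reactant is the alkyne `C[C:5]#[C:1]c1ccoc1`, whose triple bond runs from C5, which bears a methyl group, to C1, which bears a furan ring through a ring carbon that is not attached to the ring oxygen. The product is `C[C:5]1=[C:1](c2ccoc2)[C:8](c2ccccc2)=[N:7][CH2:2]1`, an uncharged five-membered ring built from C5, C1, C8, N7 and C2. The new bond C8-C1 joins the carbon bearing the phenyl group to the carbon bearing the furan ring, and the new bond C2-C5 joins the methylene carbon to the carbon bearing the methyl group. Neither reactant loses a bond outright in the drawing: C1-C5 drops to a double bond, and the triple bond between C8 and N7 becomes a double bond as well. The formal charges on N7 and C2 are gone from the product. In the ring the two double bonds are linked through C8-C1, and C2 is the ring atom that carries two hydrogens. The class is one in which two molecules become one; each reaction energy is the difference between the separate, relaxed molecules of the two sides: what the product side has, less what the reactant side has; geometries, harmonic frequencies and energies are all computed at B3LYP-D3(BJ)/def2-SVP in the gas phase. This step's reaction energy: -89.2 kcal/mol in electronic energy, -84.0 kcal/mol with zero-point energy; the correction is +5.2 kcal/mol. Joining two molecules into one turns part of their free motion into vibrations; each vibration holds zero-point energy even at absolute zero, and the product side carries more of that energy. Over all 22,029 computed steps in which two molecules become one, whatever their class, none larger than 28 non-hydrogen atoms, the correction has a median of +4.5 kcal/mol, and four in five lie between +3.4 kcal/mol and +5.6 kcal/mol; for a similar step of a class not counted here: add 4.5 kcal/mol to its electronic reaction energy; margin 1.1 kcal/mol. That margin comes from the classes counted, most of them cycloadditions, and holds less often outside them. +5.7 kcal/mol is the median correction of 296 counted steps of this one class; four in five of them lie from +5.4 kcal/mol to +6.4 kcal/mol; this step's own correction lies under that range. The class's rule gives a further step's reaction energy with zero-point energy as its electronic reaction energy plus 5.7 kcal/mol, give or take 0.7 kcal/mol (how far that range reaches from its median); a margin here is on the correction alone, not on the reaction energy's own accuracy. This step by the coarser rule: -84.7 kcal/mol, against -84.0 kcal/mol from the calculation, a gap of 0.7 kcal/mol, inside that rule's margin of 1.1 kcal/mol. The class's rule on this step: -89.2 kcal/mol plus 5.7 kcal/mol gives -83.5 kcal/mol, 0.5 kcal/mol from the computed -84.0 kcal/mol, inside the class's margin of 0.7 kcal/mol; the nearer estimate is the class's; a step beyond the end of the class's range that lies nearer the median can still lie inside the class's margin, which is that range's longer side.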